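The ylide `C=C/[CH:9]=[N+:2](/C)[CH2-:1]` brings three reacting atoms: C9, N2 and C1. C9 carries a vinyl group and is drawn with a double bond to N2. N2 carries a methyl group and the formal positive charge, and it is also bonded to C1, a methylene end with the formal negative charge. The alkyne `CO[C:5]#[CH:8]` has a methoxy group on C5 and a hydrogen on C8, and these two carbons are joined by a triple bond.

The step as drawn is `C=C/[CH:9]=[N+:2](/C)[CH2-:1].CO[C:5]#[CH:8]>>C=C[C@H:9]1[N:2](C)[CH2:1][C:5](OC)=[CH:8]1`. As drawn, from left to right, this step is a 1,3-dipolar cycloaddition of an azomethine ylide to an alkyne.

Two bonds form, C9-C8 and C1-C5. They close a ring of five atoms: N2, C1, C5, C8 and C9. C9-N2 drops to a single bond. In the product `C=C[C@@H:9]1[CH:8]=[C:5](OC)[CH2:1][N:2]1C` the vinyl group is on C9, the methyl group on N2 and the methoxy group on C5, and C5 and C8 are joined by a double bond. The product as drawn carries no formal charges.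

Three things are open: where the transition state lies, how high it stands, and how far the bond changes have come there. Unless something else is named, an energy here is an electronic energy at B3LYP-D3(BJ)/def2-SVP in the gas phase and a barrier is counted from the complex of the two partners. The bond orders are of Wiberg's kind, in the IAO basis. The pairs of atoms to watch are C1 with C5 and C9 with C8. The point at 2% of the stretch of the path in which the bonds change has an electronic energy at B3LYP-D3(BJ)/def2-SVP in the gas phase of 2.2 kcal/mol above the complex of the two partners, with 2.91 Å for C9-C8 (bond order 0.05), 2.64 Å for C1-C5 (0.08).

Where does the transition state lie along the path? The transition state lies at 20% of the stretch of the path in which the bonds change.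

How high does it stand? The calculation finds a barrier that comes to 3.6 kcal/mol above the complex of the two partners, in electronic energy at B3LYP-D3(BJ)/def2-SVP in the gas phase. Beside it stands a barrier that comes to 4.7 kcal/mol above the complex of the two partners, in electronic energy at ωB97M-V/def2-TZVP//B3LYP-D3(BJ)/def2-SVP in the gas phase.

How far have the bond changes come at the transition state? Judged by how far the bond changes have come at the transition state, 17% on average (under 40% early, over 60% late), the transition state is early; the per cent of the stretch says where it lies on the way, which is another measure. The path runs in two stages through a single transition state, with no minimum between them.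

What do C1-C5 and C9-C8 look like further along the path? The point at 25% of the stretch of the path in which the bonds change has an electronic energy at B3LYP-D3(BJ)/def2-SVP in the gas phase of 3.2 kcal/mol above the complex of the two partners, with 2.76 Å for C9-C8 (bond order 0.17), 2.22 Å for C1-C5 (0.30). The point at 25% of that stretch is not the path's end: its energy stands 85.9 kcal/mol above the minimum at the product end of the path. The step has a reaction energy that comes to -82.7 kcal/mol between the minima at the two ends of the path, in electronic energy at B3LYP-D3(BJ)/def2-SVP in the gas phase.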